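Which bonds have to be made and broken in `[H]/N=[C:5]1/[C:9](C)=[C:4](N)[CH:7]1C>>C[C:9](/[C:4](N)=[CH:7]/C)=[C:5]=N`? C7-C5 breaks, and no bond forms between atoms that were apart. The other three changes are changes of order: C7-C4 rises to a double bond, C4-C9 drops to a single bond, and C5-C9 rises to a double bond. No hydrogen passes from one atom to another.

Its class: steps of two public data sets, computed anew, in which bonds between the same elements form, break and change their order in the same pattern.

What is the reactant? It is a four-membered carbon ring made of C4, C5, C7 and C9. The ring holds one double bond, C4-C9. Another double bond stands outside the ring, from C5 to an imine nitrogen that bears one hydrogen.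

What sits at the ring atoms? C9 bears a methyl group and C4 an amino group. C7 is the one ring atom with four single bonds, and it bears a hydrogen and a methyl group. C5 bears the imine nitrogen.

Where does the breaking bond lie in the ring? C7-C5 joins the imine carbon to the carbon with four single bonds, and it stands opposite C4-C9 across the ring.

What is the product? It is an open chain that runs from C7 through C4 and C9 to C5 and on to the nitrogen. New in it is the double bond C4-C7, drawn with C9 and the methyl group of C7 on opposite sides. Also new is C5 with two double bonds, one to C9 and one to the nitrogen, and no other group.

What shape do the reacting atoms take on the path? At the saddle point they form a ring of four atoms.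

Electronic energies in the gas phase, barriers from the minimum at the reactant end of the path; both levels on geometries from B3LYP-D3(BJ)/def2-SVP.

-0.3 kcal/mol: by so much this step's barrier moves from B3LYP/def2-SVP, 30.7 kcal/mol, to B3LYP-D3(BJ)/def2-SVP, 30.4 kcal/mol. Over 40 steps of the class, computed alike, that change has a median of -0.4 kcal/mol; its middle eight tenths run from -0.7 kcal/mol to -0.1 kcal/mol: this step lies inside that span. The barrier at B3LYP/def2-SVP with the class's median added came within 0.3 kcal/mol of the barrier at B3LYP-D3(BJ)/def2-SVP in eight of ten or more of these steps: allow for as much on a next step of the class. This step's own sum, 30.3 kcal/mol, misses its barrier at B3LYP-D3(BJ)/def2-SVP by 0.1 kcal/mol: within the allowance; with nothing added the two barriers lie 0.3 kcal/mol apart; this step is itself among the 40 steps counted.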